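Which bonds change in `C[Si:8](C)(C)[C:4](c1ccoc1)=[O:3]>>C[Si:8](C)(C)[O:3][C:4]c1ccoc1`?

Si8-O3 forms, and Si8-C4 breaks. The step drawn here, read from left to right, is a 1,2-shift of silicon from carbon to oxygen in an acylsilane. In `C[Si:8](C)(C)[C:4](=[O:3])c1ccoc1`, C4 is the carbonyl carbon: it carries a double bond to O3, a single bond to Si8 and a single bond to a furan ring, a five-membered ring with one oxygen atom. The ring carbon bonded to C4 stands one ring atom away from that ring oxygen. Si8 has four carbon neighbours, C4 and three methyl groups, and O3 has C4 as its sole neighbour. In `C[Si:8](C)(C)[O:3][C:4]c1ccoc1`, O3 has two neighbours, C4 and Si8, and C4-O3 drops to a single bond. Si8 has O3 and the three methyl groups as its neighbours. The product is a carbene: C4 has two neighbours, O3 and the ring carbon, and carries no hydrogen. No atom in either structure bears a formal charge.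

A barrier is counted from the reactant at its lowest located minimum; the structures are the gas-phase ones throughout, and a solvent model is laid on them in single-point calculations; all barriers rest on electronic energies from B3LYP-D3(BJ)/def2-SVP. This step's barrier is 36.2 kcal/mol in the gas phase and 38.3 kcal/mol in a conductor-like polarizable continuum model of acetonitrile, and the shift is +2.1 kcal/mol. With 105 steps of this class counted, the median of the shifts is +1.0 kcal/mol, and +0.2 kcal/mol to +1.7 kcal/mol is the span of eight in ten; this step, itself counted, lies above that span. If a further step of this class is in question, its barrier in the gas phase plus 1.0 kcal/mol stands for the one in the conductor-like model of acetonitrile, the margin being 0.8 kcal/mol, the farthest that the span runs from its median; the margin speaks of the shift alone and leaves open whether the continuum model is right; more than half of the median shift is margin here (0.8 kcal/mol of 1.0 kcal/mol): the direction carries to a further step, the size much less so. Carried out on this step, the rule gives 36.2 kcal/mol plus 1.0 kcal/mol, that is 37.2 kcal/mol; in the conductor-like model of acetonitrile the calculation finds 38.3 kcal/mol, so that 1.1 kcal/mol lies between the two, outside the margin; had nothing been added, 2.1 kcal/mol would lie between the two.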